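`[F:4][C:5][F:2].CCC(C)(C)[C:1]#[CH:3]`

The bonds in question are C5-C3 and C5-C1, and they are read from the drawn reaction `[F:4][C:5][F:2].CCC(C)(C)[C:1]#[CH:3]>>CCC(C)(C)[C:1]1=[CH:3][C@:5]1([F:4])[F:2]`. As drawn, from left to right, this step is an addition of a singlet carbene to an alkyne (a cyclopropene forms). The carbene `[F:4][C:5][F:2]` is difluorocarbene: its carbon C5 carries two fluorine atoms, F4 and F2, and has no hydrogen. The alkyne `[CH:3]#[C:1]C(C)(C)CC` is terminal. Its triple bond joins C3, which bears one hydrogen, to C1, whose remaining bond runs to a carbon bearing two methyl groups and an ethyl group. Two bonds form, C5-C3 and C5-C1, and no bond is drawn as broken. C3-C1, drawn triple in the alkyne, is drawn double in the product `CCC(C)(C)[C:1]1=[CH:3][C:5]1([F:4])[F:2]`. In that molecule C1, C3 and C5 make up a three-membered ring. C5 has two bonds in the carbene and four in the product, to C1, C3, F4 and F2.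

A solvent model enters by single points alone, on the geometries optimised in the gas phase; the level is B3LYP-D3(BJ)/def2-SVP throughout, and the kind of energy is electronic; each barrier stands above the separated molecules. In the gas phase this step's barrier is 4.2 kcal/mol; in a conductor-like polarizable continuum model of acetonitrile it is 5.7 kcal/mol: the change of medium shifts the barrier by +1.5 kcal/mol. Across the 101 steps counted in this class, the same change of medium shifts the barrier by +1.3 kcal/mol in the median, and by +0.9 kcal/mol to +1.7 kcal/mol in eight of ten; this step belongs to those counted and lies within that span. For a further step that belongs to this class, to get the barrier in the conductor-like model of acetonitrile, add 1.3 kcal/mol to the one in the gas phase, plus or minus 0.4 kcal/mol, the span's greatest distance from the median; the margin is on the shift alone, not on how true the continuum model is. For the step at hand, 4.2 kcal/mol plus 1.3 kcal/mol gives 5.5 kcal/mol; the calculation in the conductor-like model of acetonitrile gives 5.7 kcal/mol, so that 0.2 kcal/mol lies between the two, inside the margin; with nothing added the gap would be 1.5 kcal/mol.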